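Take nothing on trust; begin with the drawing alone. The reaction as drawn is `C=C[C:1]#[N+:2][O-:6].O=S(=O)(c1ccc(Cl)cc1)[C:5]#[N:4]>>C=C[c:1]1[n:2][o:6][c:5](S(=O)(=O)c2ccc(Cl)cc2)[n:4]1`. On the left, C1 carries a vinyl group and is joined by a triple bond to N2. N2 holds the formal positive charge and is bonded to O6, which holds the formal negative charge. In the second molecule, C5 is bonded to a sulfonyl group, whose sulfur also bears a benzene ring with chlorine in the para position, and C5 is joined by a triple bond to N4, which carries nothing further. On the right, both formal charges are gone, the vinyl group still stands on C1 and the sulfonyl group on C5. The product holds a ring of five atoms, running from C1 through N2, O6, C5 and N4 and back to C1. Two bonds form, C1-N4 and O6-C5. The drawn triple bonds C1-N2 and N4-C5 both lie inside that ring on the right, and so does N2-O6.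

As drawn, from left to right, this step is a 1,3-dipolar cycloaddition of a nitrile oxide to a nitrile.

A drawing is silent on energies and distances, so two conventions come in here. What follows is electronic energy at B3LYP-D3(BJ)/def2-SVP in the gas phase wherever nothing else is named, with each barrier counted from the complex of the two partners. Bond orders are Wiberg bond orders in the IAO basis and charges are IAO charges.

Take the pairs C1 and N4, O6 and C5: how far apart do they stand on the climb, and what does that position cost? 25% into the stretch of the path in which the bonds change, the electronic energy at B3LYP-D3(BJ)/def2-SVP in the gas phase stands at 13.0 kcal/mol above the complex of the two partners; C1-N4 is 2.18 Å long (bond order 0.20), O6-C5 is 2.22 Å long (0.18).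

Is that point the top of the climb, or does the transition state lie elsewhere? The transition state lies at 33% of the stretch of the path in which the bonds change.

How high is the top? The calculation yields a barrier in electronic energy above the complex of the two partners at B3LYP-D3(BJ)/def2-SVP in the gas phase that comes to 13.6 kcal/mol. A second method yields a barrier in electronic energy above the complex of the two partners at ωB97M-V/def2-TZVP//B3LYP-D3(BJ)/def2-SVP in the gas phase that comes to 15.7 kcal/mol.

And the bonds at that top: how far have their changes come? Judged by how far the bond changes have come at the transition state, 22% on average (under 40% early, over 60% late), the transition state is early; the per cent of the stretch says where it lies on the way, which is another measure. The path runs in one stage.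

Now back to C1-N4 and O6-C5: what has become of these two bonds at the close of the stretch? 100% into the stretch of the path in which the bonds change, the electronic energy at B3LYP-D3(BJ)/def2-SVP in the gas phase stands at 41.5 kcal/mol below the complex of the two partners; C1-N4 is 1.41 Å long (bond order 1.15), O6-C5 is 1.41 Å long (1.07).

Still, the point at 100% of that stretch is not the path's end: its energy stands 7.7 kcal/mol above the minimum at the product end of the path. The calculation gives a reaction energy of -49.2 kcal/mol in electronic energy between the minima at the two ends of the path at B3LYP-D3(BJ)/def2-SVP in the gas phase.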